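In `COC[C@H:9](C)[CH2:3][O:6][C:1](SC)=[S:7]>>COC[C:9](C)=[CH2:3].CS[C:1](=[O:6])[SH:7]`, H9-S7 forms. In the same step, H9-C9 breaks and C3-O6 breaks. As drawn, from left to right, this step is a Chugaev elimination.

The reactant `COC[C@H:9](C)[CH2:3][O:6][C:1](SC)=[S:7]` is a xanthate ester. Its central carbon, C1, carries three groups: the thiocarbonyl sulfur S7, a methylthio group, and the oxygen O6. O6 links C1 to the methylene carbon C3, and C3 is joined to C9. As drawn, C9 is a stereocentre, and its four substituents are H9, C3, a methyl group and a methoxymethyl group. H9 therefore starts on the carbon next to the one that carries the oxygen.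

Read along the chain, the atoms S7, C1, O6, C3, C9 and H9 stand in an open row of six, with the sulfur at one end and the hydrogen at the other. At the saddle point, these reacting atoms form a ring of six atoms. Three further bonds in that row change their order: C9-C3 rises to a double bond, O6-C1 rises to a double bond, and C1-S7 drops to a single bond.

One molecule gives two. The alkene `[CH2:3]=[C:9](C)COC` has the new double bond C9-C3, which leaves C3 as a terminal methylene and means that C9 is no longer a stereocentre. In the second product, `CS[C:1](=[O:6])[SH:7]`, C1 now bears O6 as a carbonyl oxygen, and S7 is a thiol sulfur that bears the former H9. The methylthio group on C1 and the methyl and methoxymethyl groups on C9 take no part in the bond changes as drawn.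

Electronic energies in the gas phase, barriers from the reactant at its lowest located minimum; both levels on geometries from B3LYP-D3(BJ)/def2-SVP. From B3LYP/def2-SVP to B3LYP-D3(BJ)/def2-SVP this step's barrier goes from 41.2 kcal/mol to 39.8 kcal/mol: by -1.4 kcal/mol. Its class, 94 steps computed alike, has a median of -0.5 kcal/mol for that change, with eight of ten from -1.6 kcal/mol to +0.8 kcal/mol: this step lies inside that span. The class's median move, -0.5 kcal/mol, is small: what counts on a next step of this class computed alike is the allowance: the barrier at B3LYP/def2-SVP with the median added came within 1.3 kcal/mol of the barrier at B3LYP-D3(BJ)/def2-SVP in eight of ten or more of these steps. This step's own sum, 40.7 kcal/mol, misses its barrier at B3LYP-D3(BJ)/def2-SVP by 0.9 kcal/mol: within the allowance; with nothing added the two barriers lie 1.4 kcal/mol apart; this step is itself among the 94 steps counted.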